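How close do the aryl radical carbon and the terminal alkene carbon stand at the transition state?

The step as drawn is `[CH2:9]=[CH:2]COc1c(cc(C(C)C)c[c:8]1)-c1nc(c2ccccc2n1)N[C@H]1CCNC1>>C(C)(C)c1c[c:8]2[CH2:9][CH:2]COc2c(c1)-c1nc2c(c(N[C@H]3CCNC3)n1)cccc2`. The change drawn is a closure of a six-membered ring by an aryl radical on an allyl group.

Which bonds have to change? C8 is the ring carbon with the open valence, and C9 is the terminal carbon of the allyl group. The bond C9-C8 forms, and C9-C2 falls to a single bond. In the product the open valence stands on C2, inside the new ring.

What stands beside the reacting atoms? C8 is bonded to the ring carbon that bears the oxygen, and that oxygen is tied through a methylene group to C2. The oxygen-bearing carbon has the quinazoline substituent as its other neighbour in the ring, and the isopropyl group stands meta to C8.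

How long are these two bonds at the transition state? The computed structure has C9-C8 of length 2.32 Å at the saddle, alongside C9-C2 measuring 1.35 Å at the transition state. For comparison, the reactant has C9-C2 of length 1.32 Å at the start of the path. The product shows C9-C8 measuring 1.51 Å at the path's product end, and C9-C2 measuring 1.49 Å at the end of the path.

How high is the climb to that saddle point? Here, barriers start from the reactant-side minimum, in gas-phase free energy (low modes treated after Grimme, 298 K, 1 atm). The structures and energies are those of OrbMol v2, which is a neural network potential. The ring closure faces a 5.8 kcal/mol barrier. The path was traced from a single initial conformer.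

And where does the step finish? The ring closure comes with a reaction energy of -38.5 kcal/mol between the two end minima. The potential approximates ωB97M-V with def2-TZVPD.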